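The bonds to be made and broken can be read straight off `C[Si](C)(C)[C:4]([CH2:7][CH2:1][C:3](Cl)=[CH2:5])=[CH2:6]>>C[Si](C)(C)[C:4](=[CH2:7])[CH2:6][CH2:5][C:3](Cl)=[CH2:1]`: C5-C6 forms and C1-C7 breaks. On the left, C3 carries the chlorine and is double-bonded to the methylene end C5, while C4 carries the trimethylsilyl group and is double-bonded to the methylene end C6. C1 and C7 are the two methylene carbons linking C3 to C4. On the right, the link between C3 and C4 runs through C5 and C6, and C1 and C7 have become the methylene ends. At the chlorine end, C3-C1 rises to a double bond and C5-C3 drops to a single bond. At the silyl end, C7-C4 rises to a double bond and C4-C6 drops to a single bond.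

As drawn, from left to right, this step is a Cope rearrangement. The molecules on the two sides of this step are the same, though atoms have changed places: the step is degenerate.

At the saddle point the reacting atoms form a ring of six atoms, in the chair shape. That saddle point and the minima on both sides were optimised at B3LYP-D3(BJ)/def2-SVP, and every other level named below is a single point on those geometries. For anyone planning work with this compound, three questions are open. How high is the saddle point above the reactant? How far does that number differ from one level to another? And what does each level give between the two sides of the step?

Every number needs its conditions: here the level is B3LYP-D3(BJ)/def2-SVP in the gas phase, energies are told in electronic energy and a barrier is measured from the reactant at its lowest located minimum, save where something else is named. On those terms the calculation gives a barrier of 29.5 kcal/mol in electronic energy above the reactant at its lowest located minimum at B3LYP-D3(BJ)/def2-SVP in the gas phase. Now the single points, one level after another. The first carries a barrier of 28.5 kcal/mol in electronic energy above the reactant at its lowest located minimum at B3LYP-D3(BJ)/6-31G(d)//B3LYP-D3(BJ)/def2-SVP in the gas phase. The second carries a barrier of 31.5 kcal/mol in electronic energy above the reactant at its lowest located minimum at M06-2X/6-311+G(d,p)//B3LYP-D3(BJ)/def2-SVP in the gas phase. The third comes out with a barrier of 32.2 kcal/mol in electronic energy above the reactant at its lowest located minimum at M06-2X/def2-TZVP//B3LYP-D3(BJ)/def2-SVP in the gas phase. The fourth and last comes out with a barrier of 32.9 kcal/mol in electronic energy above the reactant at its lowest located minimum at ωB97X-D/6-311+G(d,p)//B3LYP-D3(BJ)/def2-SVP in the gas phase.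

Now the balance between the two sides of the step, in the same order. The optimised structures themselves have a reaction energy of 0.0 kcal/mol in electronic energy between the reactant and the product, each at its lowest located minimum at B3LYP-D3(BJ)/def2-SVP in the gas phase. The first single point has a reaction energy of 0.1 kcal/mol in electronic energy between the reactant and the product, each at its lowest located minimum at B3LYP-D3(BJ)/6-31G(d)//B3LYP-D3(BJ)/def2-SVP in the gas phase. The second has a reaction energy of 0.0 kcal/mol in electronic energy between the reactant and the product, each at its lowest located minimum at M06-2X/6-311+G(d,p)//B3LYP-D3(BJ)/def2-SVP in the gas phase. The third has a reaction energy of 0.0 kcal/mol in electronic energy between the reactant and the product, each at its lowest located minimum at M06-2X/def2-TZVP//B3LYP-D3(BJ)/def2-SVP in the gas phase. The fourth has a reaction energy of 0.1 kcal/mol in electronic energy between the reactant and the product, each at its lowest located minimum at ωB97X-D/6-311+G(d,p)//B3LYP-D3(BJ)/def2-SVP in the gas phase.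

Last come the shifts, each single point set against the level of the geometry, in that order again. For the first single point, going from B3LYP-D3(BJ)/def2-SVP to B3LYP-D3(BJ)/6-31G(d)//B3LYP-D3(BJ)/def2-SVP, in electronic energy in the gas phase, moves the barrier, counted from the reactant at its lowest located minimum, by 1.0 kcal/mol: the two values count as about the same. For the second, going from B3LYP-D3(BJ)/def2-SVP to M06-2X/6-311+G(d,p)//B3LYP-D3(BJ)/def2-SVP, in electronic energy in the gas phase, raises the barrier, counted from the reactant at its lowest located minimum, by 2.0 kcal/mol. For the third, going from B3LYP-D3(BJ)/def2-SVP to M06-2X/def2-TZVP//B3LYP-D3(BJ)/def2-SVP, in electronic energy in the gas phase, raises the barrier, counted from the reactant at its lowest located minimum, by 2.7 kcal/mol. For the fourth, going from B3LYP-D3(BJ)/def2-SVP to ωB97X-D/6-311+G(d,p)//B3LYP-D3(BJ)/def2-SVP, in electronic energy in the gas phase, raises the barrier, counted from the reactant at its lowest located minimum, by 3.4 kcal/mol.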